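`C[C:4]1([N+:7](=[O:1])[O-:3])CCCCC[CH2:6]1`

Three bonds to deal with. H6-O3 has to form, H6-C6 has to break, C4-N7 has to break. Here is the step as drawn: `C[C:4]1([N+:7](=[O:1])[O-:3])CCCCC[CH2:6]1>>C[C:4]1=[CH:6]CCCCC1.[N:7](=[O:1])[OH:3]`. As drawn, from left to right, this step is a five-centre loss of nitrous acid from a nitroalkane.

I start on the left, with `C[C:4]1([N+:7](=[O:1])[O-:3])CCCCC[CH2:6]1`. The reactant holds a ring of seven carbon atoms. C4 sits in that ring. It carries a methyl group and the nitro group, whose nitrogen is N7. So C4 has four neighbours and no hydrogen. N7 has a formal plus charge and O3 a formal minus charge, and O1 is the doubly bonded oxygen. C6 is the ring neighbour of C4, and it holds H6.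

On the right I find two molecules. One is `C[C:4]1=[CH:6]CCCCC1`. In it C6-C4 rises to a double bond. The other is `[N:7](=[O:1])[OH:3]`, the nitrous acid, with the former H6 on O3. So H6 travels from C6 to O3, and N7 leaves C4 with both oxygens.

That much the drawing tells me. For energies and bond orders I need the calculation. Unless the sentence names something else, read every energy as electronic energy at B3LYP-D3(BJ)/def2-SVP in the gas phase and every barrier as measured from the minimum at the reactant end of the path. By bond order is meant the Wiberg bond order in the IAO basis.

I put my finger on C4-N7, H6-C6 and H6-O3 and follow them along the path. 51% of the way along the stretch of the path in which the bonds change, the electronic energy at B3LYP-D3(BJ)/def2-SVP in the gas phase lies 27.1 kcal/mol above the minimum at the reactant end of the path; H6-O3 measures 1.78 Å (bond order 0.08), H6-C6 measures 1.11 Å (0.82), C4-N7 measures 2.18 Å (0.42).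

Do H6-C6 and H6-O3 change together or one after the other? Along the path H6-C6 and H6-O3 change together. The path has a single stage.

Where on the path does C4-N7 make its change? C4-N7 is half changed at 54% of the stretch of the path in which the bonds change.

And the two bonds at H6? H6-C6 is half changed at 79% of that stretch, and H6-O3 is half changed at 81% of that stretch.

Where does the transition state lie? The transition state is reached at 80% of that stretch.

How high is that point? The calculation puts the top at a 38.6 kcal/mol barrier at B3LYP-D3(BJ)/def2-SVP in the gas phase, in electronic energy, above the minimum at the reactant end of the path. Beside it I set a 41.9 kcal/mol barrier at ωB97M-V/def2-TZVP//B3LYP-D3(BJ)/def2-SVP in the gas phase, in electronic energy, above the minimum at the reactant end of the path.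

How far have the three bonds come there? At the transition state the three forming and breaking bonds stand, on average, at 61% of their change in bond order; under 40% counts as early and over 60% as late, so it is late; the per cent of the stretch measures something else, the place on the way.

Where does C4-N7 stand against H6-O3 and H6-C6 at that point? At the transition state, C4-N7 is further along than H6-O3, and C4-N7 is further along than H6-C6 at the transition state.

Now I read C4-N7, H6-C6 and H6-O3 at that very place. 80% of the way along the stretch of the path in which the bonds change, the electronic energy at B3LYP-D3(BJ)/def2-SVP in the gas phase lies 38.6 kcal/mol above the minimum at the reactant end of the path; H6-O3 measures 1.30 Å (bond order 0.39), H6-C6 measures 1.33 Å (0.44), C4-N7 measures 2.35 Å (0.17).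

At 80% of that stretch the path is not yet at its end: the energy there lies 23.6 kcal/mol above the minimum at the product end of the path. The whole step comes to a 15.0 kcal/mol reaction energy at B3LYP-D3(BJ)/def2-SVP in the gas phase, in electronic energy, between the minima at the two ends of the path.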